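Two bonds have to be made in `F[C:4][F:8].CC(=O)N(C)[C:7]#[C:3]c1ccccc1>>CC(=O)N(C)[C:7]1=[C:3](c2ccccc2)[C@@:4]1(F)[F:8]`: C4-C7 and C4-C3. None has to be broken. As drawn, from left to right, this step is an addition of a singlet carbene to an alkyne (a cyclopropene forms).

A sceptic reads the drawing for what it holds and for nothing else. C4 is the carbene carbon of `F[C:4][F:8]`, and it carries two fluorines, one of them labelled F8. The other molecule, `CC(=O)N(C)[C:7]#[C:3]c1ccccc1`, holds the bond C7-C3, drawn triple. C7 bears the amide nitrogen, which also carries a methyl group and an acetyl group. C3 bears the phenyl ring. In `CC(=O)N(C)[C:7]1=[C:3](c2ccccc2)[C@@:4]1(F)[F:8]` the atoms C4, C7 and C3 make a three-membered ring, and C7-C3 is drawn double. C4 keeps both fluorines, C7 keeps the nitrogen and C3 keeps the phenyl ring. The drawing puts both new bonds in place, and that is all it does. It gives no height, no sequence and no distance along the way. Those have to come from the calculation.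

A sceptic fixes the terms of any figure: barriers are counted from the complex of the two partners; unless something else is named they are given in electronic energy, in the gas phase, at B3LYP-D3(BJ)/def2-SVP. The same goes for the bonds: the bond orders are of Wiberg's kind, in the IAO basis.

Now to the atoms themselves. How far does C4 stand from C7 and from C3 at the start of the stretch? At 1% of the stretch of the path in which the bonds change the electronic energy at B3LYP-D3(BJ)/def2-SVP in the gas phase is 2.3 kcal/mol above the complex of the two partners, with C4-C7 at 2.50 Å (bond order 0.09), C4-C3 at 2.70 Å (0.08).

Where does the transition state lie? The transition state lies at 28% of the stretch of the path in which the bonds change.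

How high is the barrier there? The calculation gives a 5.6 kcal/mol barrier in electronic energy above the complex of the two partners at B3LYP-D3(BJ)/def2-SVP in the gas phase. Beside it stands a 9.9 kcal/mol barrier in electronic energy above the complex of the two partners at ωB97M-V/def2-TZVP//B3LYP-D3(BJ)/def2-SVP in the gas phase.

Which distances does C4 hold to C7 and C3 at that saddle point? At 28% of the stretch of the path in which the bonds change the electronic energy at B3LYP-D3(BJ)/def2-SVP in the gas phase is 5.6 kcal/mol above the complex of the two partners, with C4-C7 at 2.02 Å (bond order 0.36), C4-C3 at 2.48 Å (0.25).

The point at 28% of that stretch is not the path's end: its energy stands 59.6 kcal/mol above the minimum at the product end of the path. The step has a reaction energy of -54.0 kcal/mol in electronic energy between the minima at the two ends of the path at B3LYP-D3(BJ)/def2-SVP in the gas phase.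

Do C4-C7 and C4-C3 change together, or one after the other? Along the path C4-C7 changes before C4-C3.

Each of the two bonds at C4 can be put to the same test. At which point of the stretch does each reach the middle of its change? C4-C7 reaches half of its change at 36% of the stretch of the path in which the bonds change, and C4-C3 reaches half of its change at 59% of that stretch.

One doubt remains on the saddle point itself. How far have the bond changes come there? Judged by how far the bond changes have come at the transition state, 27% on average (under 40% early, over 60% late), the transition state is early; the per cent of the stretch says where it lies on the way, which is another measure.

The path runs in two stages through a single transition state, with no minimum between them.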